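`COC(=O)O[c:1]1cc[c:2]([O:9][CH2:10]/[CH:3]=[CH:4]/C)[cH:6][cH:7]1>>COC(=O)O[C:1]1=[CH:7][C@H:6]([C@H:4](C)[CH:3]=[CH2:10])[C:2](=[O:9])C=C1`

`C/[CH:4]=[CH:3]/[CH2:10][O:9][c:2]1cc[c:1](C(F)F)[cH:7][cH:6]1>>C[C@H:4]([CH:3]=[CH2:10])[C@@H:6]1[C:2](=[O:9])C=C[C:1](C(F)F)=[CH:7]1`

One class holds both reactions shown: taken from left to right as drawn, either one is a Claisen-type [3,3]-sigmatropic rearrangement of an allyl vinyl or allyl aryl ether, sulfide or amine.

Both members share everything but one group. On the left-hand side of each stands an aryl ether: O9 links C2 of a benzene ring to C10, the methylene end of a butenyl chain in which C3 and C4 are doubly bonded and C4 carries a methyl group. On the right-hand side of each stands a cyclohexadienone, a six-membered carbocycle with O9 as the carbonyl oxygen on C2. C6, the ring neighbour of C2, is there a saturated carbon bearing C4, and C4 holds the methyl group and a vinyl group made up of C3 and C10. In both members the new bond is C6-C4, and O9-C10 breaks. C2-O9 rises to a double bond, as does C10-C3, and C3-C4 drops to a single bond. In the ring, C6-C2 and C6-C7 each drop to a single bond, and C7-C1 rises to a double bond. The changed group stands on C1, para to C2 on the left-hand side: the methoxycarbonyloxy member has a methoxycarbonyloxy group there, bound through oxygen, and the difluoromethyl member a difluoromethyl group, bound through carbon. On both sides the group is therefore on an atom whose bond changes, with C7 between C1 and C6; on the right-hand side C1 is one end of the double bond C7-C1.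

Reactants and products keep the structures optimised at B3LYP-D3(BJ)/def2-SVP, at whichever level their energy is computed; which member has the lower, that is the more negative, reaction energy is said only for differences above 1.0 kcal/mol; only the level changes; the reaction energies stay electronic and in the gas phase; a reaction energy is, for both members, the difference between the reactant and the product, each at its lowest located minimum, left-hand side subtracted from right-hand side.

At B3LYP/def2-SVP the methoxycarbonyloxy member shows a reaction energy of 16.0 kcal/mol, the difluoromethyl member one of 16.7 kcal/mol: a difference of 0.7 kcal/mol, too close to call.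

Taken at B3LYP-D3(BJ)/def2-SVP, the reaction energy is 12.4 kcal/mol in the methoxycarbonyloxy member's case and 13.8 kcal/mol in the difluoromethyl member's; the methoxycarbonyloxy member's reaction energy is the lower of the two, by 1.4 kcal/mol.

Subtracting the methoxycarbonyloxy member's reaction energy from the difluoromethyl member's gives the energy of a formal exchange: the difluoromethyl member's reaction forwards, the methoxycarbonyloxy member's backwards.

The shifts from B3LYP/def2-SVP to B3LYP-D3(BJ)/def2-SVP are -3.6 kcal/mol (the methoxycarbonyloxy member) and -2.9 kcal/mol (the difluoromethyl member); the difference was +0.7 kcal/mol and becomes +1.4 kcal/mol: a change of 0.7 kcal/mol.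

Within the class (1,479 counted pairs from 1,517 reactions), a reaction energy shifts by 1.5 kcal/mol in the median, a difference by 0.7 kcal/mol (sizes only); eight in ten differences change by 1.5 kcal/mol at most; ranking is possible at B3LYP/def2-SVP for 1,088 pairs: at B3LYP-D3(BJ)/def2-SVP the ranking comes out the same in 931, opposite in 5, too close to call in 152; this pair is one of the pairs counted for the class.

Given a further pair from this class, estimate the difference at B3LYP-D3(BJ)/def2-SVP by the one at B3LYP/def2-SVP; eight times out of ten the two lie within 1.5 kcal/mol; the lower member stays the lower in 931 of 1,088 pairs that can be ranked; a difference changes by 0.7 kcal/mol in the median, a reaction energy on its own shifts by 1.5 kcal/mol: at least twice as much; what is measured is the change of level, not the error of either level.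

This pair: a change of 0.7 kcal/mol in the difference, within the 1.5 kcal/mol that covers eight pairs in ten; the call is too close at B3LYP/def2-SVP; at B3LYP-D3(BJ)/def2-SVP the lower reaction energy belongs to the methoxycarbonyloxy member.

How often such an estimate holds was counted on some computed cases of the class; for further cases it may hold less often.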